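`C[C:7]1(C)[S:5][CH:6]=[CH:4][CH:9]=[C:8]1c1cccc(F)c1>>C[C:7](C)=[C:8](c1cccc(F)c1)/[CH:9]=[CH:4]\[CH:6]=[S:5]`

`C[C:7]1(C)[CH:8]=[CH:9][CH:4]=[CH:6][S:5]1>>C[C:7](C)=[CH:8]/[CH:9]=[CH:4]\[CH:6]=[S:5]`

The pair shown is made of two reactions of a single class: from left to right as drawn, a six-electron ring opening of a 2H-thiopyran, in which the bond from sulfur to the saturated ring carbon breaks, to an open-chain thiocarbonyl compound with a cis middle double bond each time.

The single change between the two structures is the group on C8: the 3-fluorophenyl member carries a 3-fluorophenyl group there, and the hydrogen member carries a hydrogen atom. On the left-hand side of each reaction stands a six-membered ring of S5, C6, C4, C9, C8 and C7. C7 is the saturated ring atom and bears two methyl groups, and the ring has double bonds at C4-C6 and C8-C9. On the right-hand side stands an open chain that runs through C7, C8, C9, C4 and C6 to S5, with sulfur doubly bonded at its end. The changes are the same in both members. S5-C7 breaks. S5-C6 rises to a double bond, C7-C8 rises to a double bond, and C9-C4 rises to a double bond. C8-C9 drops to a single bond, and C4-C6 drops to a single bond. The group therefore stands on an atom whose bonds change, on both sides of each reaction. On the left-hand side, C8 is the ring atom next to C7, one of the two atoms of the broken bond. On the right-hand side, C8 is the chain atom doubly bonded to C7 and singly bonded to C9. In the 3-fluorophenyl member, the fluorine stands further off, at the meta position of the phenyl ring.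

Two reaction energies within 1.0 kcal/mol of each other are too close to call; otherwise the more negative one is named as the lower; a reaction energy is, for both members, the difference between the reactant and the product, each at its lowest located minimum, left-hand side subtracted from right-hand side; the four reaction energies are computed at B3LYP-D3(BJ)/def2-SVP for the gas phase; structures are not part of the comparison: reactants and products are those of B3LYP-D3(BJ)/def2-SVP, and so are the harmonic frequencies; each free energy is that of ideal gases at 1 atm and 298.15 K.

The 3-fluorophenyl member's reaction energy in electronic energy amounts to 15.7 kcal/mol, the hydrogen member's to 10.9 kcal/mol, so that the hydrogen member lies 4.8 kcal/mol lower.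

For the reaction energy in free energy the calculation returns 12.9 kcal/mol for the 3-fluorophenyl member and 7.8 kcal/mol for the hydrogen member; the hydrogen member's reaction energy is the lower of the two, by 5.1 kcal/mol.

Run the hydrogen member's reaction forwards and the 3-fluorophenyl member's backwards, on paper: the energy of that exchange is the hydrogen member's reaction energy less the 3-fluorophenyl member's.

As the kind of energy changes, the 3-fluorophenyl member's reaction energy shifts by -2.8 kcal/mol, the hydrogen member's by -3.1 kcal/mol; with its sign, the difference is -4.8 kcal/mol before and -5.1 kcal/mol after the change, 0.3 kcal/mol apart.

Within the class (222 counted pairs from 205 reactions), the median sizes are 2.8 kcal/mol for the shift of a reaction energy and 0.3 kcal/mol for the change of a difference; in eight pairs out of ten the change stays at 0.6 kcal/mol or less; a lower member is named in electronic energy in 181 pairs; in free energy that member stays lower in 171, gives way in none, and the call is too close in 10; that count includes this pair.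

If a further pair from the class is to be judged, take the difference in free energy to be its value in electronic energy: within 0.6 kcal/mol of that value eight times out of ten; of the 181 ranked pairs the ranking survives in 171; for a single reaction energy the median shift is 2.8 kcal/mol, two times the difference's 0.3 kcal/mol or more; what is measured is the change of the kind of energy, not the error of the harmonic treatment.

Carried over unchanged, this pair's difference would be off by 0.3 kcal/mol, within the 0.6 kcal/mol allowed; and the hydrogen member keeps the lower reaction energy from electronic energy to free energy.

How often such an estimate holds was counted on some computed cases of the class; for further cases it may hold less often.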